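I start with what is drawn. One partner is `[CH:6]#[N+:4][CH2-:9]`: three heavy atoms in a row, N4 in the middle with a formal positive charge, C9 a methylene end with a formal negative charge, C6 tied to N4 by a triple bond. The other partner is `CC(=O)[C:8]1=[CH:5]C(=O)C=CC1=O`. C8 and C5 share a double bond inside a six-membered ring. Each of them sits next to a ring carbonyl group. C8 also bears an acetyl group, and C5 bears a hydrogen.

Now the bonds. C6-C8 forms. C9-C5 forms. C8-C5 drops to a single bond, and C6-N4 drops to a double bond. A five-membered ring is fused onto the old ring, and I arrive at `CC(=O)[C@:8]12C(=O)C=CC(=O)[C@H:5]1[CH2:9][N:4]=[CH:6]2`. The saddle point I follow has a carbonyl group turned s-cis to the reacting double bond beside it.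

What would I guess with no numbers at hand? The forecaster reasoned that the three-atom partner is electron-rich and very reactive. It reasoned that the double bond is strongly electron-poor, since two ring carbonyl groups and the acetyl group should pull density out of it. With such a match of partners, the forecaster expected a low but positive barrier. For the reaction energy, the forecaster argued that pi bonds are traded for two strong sigma bonds. It thought the charged partner is a high-energy species, so it expected a strongly downhill step.

I need a convention before any energy: the level is ωB97M-V/def2-TZVP//B3LYP-D3(BJ)/def2-SVP in the gas phase and the energies are given in electronic energy, unless something else is named; a barrier is counted from the separated molecules. For the climb to the saddle point I find a barrier in electronic energy above the separated molecules at ωB97M-V/def2-TZVP//B3LYP-D3(BJ)/def2-SVP in the gas phase that comes to -7.4 kcal/mol. On the height: the blind forecast of 6.0 kcal/mol for the barrier in electronic energy above the separated molecules at ωB97M-V/def2-TZVP//B3LYP-D3(BJ)/def2-SVP in the gas phase came out 13.4 kcal/mol too high. Then the far side, where the product lies at a -73.8 kcal/mol reaction energy in electronic energy between the separate, relaxed molecules of the two sides at ωB97M-V/def2-TZVP//B3LYP-D3(BJ)/def2-SVP in the gas phase. The blind forecast of -52.0 kcal/mol for the reaction energy in electronic energy between the separate, relaxed molecules of the two sides at ωB97M-V/def2-TZVP//B3LYP-D3(BJ)/def2-SVP in the gas phase came out 21.8 kcal/mol too high.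

Next I keep the geometries and change the level. With the saddle point and the minima on both sides kept as optimised at B3LYP-D3(BJ)/def2-SVP, the barrier in electronic energy above the separated molecules in the gas phase comes to -10.3 kcal/mol at B3LYP-D3(BJ)/def2-SVP, -9.5 kcal/mol at M06-2X/6-31G(d), -10.3 kcal/mol at PBE0-D3(BJ)/def2-TZVP and -7.4 kcal/mol at ωB97M-V/def2-TZVP. Against the geometry's own level, in electronic energy in the gas phase, the change from B3LYP-D3(BJ)/def2-SVP to M06-2X/6-31G(d)//B3LYP-D3(BJ)/def2-SVP moves the barrier, counted from the separated molecules, by 0.8 kcal/mol, which counts as about the same. Likewise, in electronic energy in the gas phase, the change from B3LYP-D3(BJ)/def2-SVP to PBE0-D3(BJ)/def2-TZVP//B3LYP-D3(BJ)/def2-SVP moves the barrier, counted from the separated molecules, by 0.0 kcal/mol, which counts as about the same.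

The media come at the end. For toluene, going from the gas phase to the SMD (solvation model based on density) continuum model of toluene at B3LYP-D3(BJ)/def2-SVP, in electronic energy, moves the barrier, counted from the separated molecules, by 0.3 kcal/mol, which counts as about the same. For acetonitrile, going from the gas phase to the SMD (solvation model based on density) continuum model of acetonitrile at B3LYP-D3(BJ)/def2-SVP, in electronic energy, moves the barrier, counted from the separated molecules, by 0.1 kcal/mol, which counts as about the same.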